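`N[C:6](O)=[N+:9]=[CH-:4].C[CH2:3]C`

How high is the barrier of this step at two levels of calculation, where does the step stand among those of its class, and what is to be allowed for on a next step of that class? An amino group and a hydroxyl group sit on C6 of `N[C:6](O)=[N+:9]=[CH-:4]`, and C6 is doubly bonded to N9, which bears a formal positive charge and is doubly bonded in turn to C4, a carbon with one hydrogen and a formal negative charge. In propane, `C[CH2:3]C`, C3 is the middle carbon: it bears two methyl groups, H3 and one further hydrogen. The step leads to `C[CH:3](C)/[CH:4]=[N:9]\[CH:6](N)O`. This step is classed by the bonds that change in it: a carbon-carbon bond forms, a carbon-hydrogen bond forms, a carbon-hydrogen bond breaks and a carbon-nitrogen double bond becomes a single bond; the other members are steps that start from two molecules, taken from a public data set and computed anew, that share this pattern. In the steps of one class the same bonds change and the same ones share an atom; the members have at most 10 non-hydrogen atoms. The new bond C3-C4 forms between the middle carbon of propane and the end carbon of the chain. H3 passes from C3 to C6: C3-H3 breaks and C6-H3 forms. C6-N9 drops to a single bond. In the product C4 bears the isopropyl group built around C3, C6 bears the amino group, the hydroxyl group, the former H3 and N9 through single bonds, and neither C4 nor N9 carries a formal charge. Gas phase, electronic energies, barriers from the separated molecules; the geometries come from B3LYP-D3(BJ)/def2-SVP. Between B3LYP-D3(BJ)/def2-SVP and ωB97M-V/def2-TZVP this step's barrier moves by +5.5 kcal/mol: from 37.1 kcal/mol to 42.6 kcal/mol. In its class, 78 steps computed alike, the same change comes to +3.1 kcal/mol in the median and to between +1.0 kcal/mol and +6.3 kcal/mol in eight of ten: this step lies inside that span. A median move of +3.1 kcal/mol is less than the scatter around it: the allowance counts for more than the median; the barrier at ωB97M-V/def2-TZVP of a next step computed alike is estimated by its barrier at B3LYP-D3(BJ)/def2-SVP with the class's median added, give or take 3.2 kcal/mol: in the class itself that held for eight of ten or more of the steps. With nothing added this step's barriers at B3LYP-D3(BJ)/def2-SVP and at ωB97M-V/def2-TZVP lie 5.5 kcal/mol apart; once the median is added the distance is 2.4 kcal/mol (the sum: 40.2 kcal/mol): within the allowance. This step is itself among the 78 steps counted.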